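`c1coc(C/[C:5](=[O+:9]/[O-:2])[CH2:8]c2ccco2)c1>>c1coc(C/[C:5]([O:9][OH:2])=[CH:8]/c2ccco2)c1`

`CC(=O)OCC/[C:5]([CH2:8]COC(C)=O)=[O+:9]/[O-:2]>>CC(=O)OCC/[C:5](=[CH:8]/COC(C)=O)[O:9][OH:2]`

Each of the two reactions drawn here, read from left to right, is a 1,4-shift of a hydrogen from the syn alkyl group of a carbonyl oxide to its end oxygen.

The one change between the two structures is the group on both C8 and the other methylene bonded to C5: a 2-furyl group in the 2-furyl member and an acetoxymethyl group in the acetoxymethyl member. The 2-furyl group is a five-membered ring of four carbons and one oxygen, attached through the ring carbon next to that oxygen. The acetoxymethyl group is a methylene bonded to the oxygen of an acetate ester. Each reactant is a carbonyl oxide: C5 is double-bonded to O9, which carries a positive formal charge and is joined to O2, which carries a negative one. C5 also bears C8 and a second arm, a methylene that carries the same group again. This arm takes part in no bond change. In both reactions the H8-C8 bond breaks and the H8-O2 bond forms. C8-C5 rises to a double bond and C5-O9 drops to a single bond, and the formal charges on O9 and O2 are gone in the product. The varied group is attached directly to C8, the atom that gives up H8, and stays there throughout. Each product is an alkene with a hydroperoxide group on C5: O9 links C5 to O2, and O2 bears the former H8. C8 keeps its remaining hydrogen and the varied group.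

Both media are asked on one set of geometries, optimised in the gas phase; gaps of 1.0 kcal/mol or less are left uncalled; electronic energy and the level B3LYP-D3(BJ)/def2-SVP hold for every barrier here; the zero of both barriers is the reactant at its lowest located minimum. In the gas phase the calculation gives 20.0 kcal/mol for the 2-furyl member and 17.3 kcal/mol for the acetoxymethyl member: the two lie 2.7 kcal/mol apart, and the acetoxymethyl member has the lower barrier. The barriers in a conductor-like polarizable continuum model of toluene are 21.0 kcal/mol for the 2-furyl member and 18.4 kcal/mol for the acetoxymethyl member; the acetoxymethyl member's is the lower by 2.6 kcal/mol. From the gas phase to the conductor-like model of toluene the 2-furyl member's barrier moves by +1.0 kcal/mol and the acetoxymethyl member's by +1.1 kcal/mol; with its sign, as the acetoxymethyl member's barrier less the 2-furyl member's, the gap reads -2.7 kcal/mol and then -2.6 kcal/mol: a move of 0.1 kcal/mol. Among 82 counted pairs that 38 reactions of the class form, a barrier's move has a median size of 1.1 kcal/mol, a gap's move one of 0.4 kcal/mol, and eight of ten gaps move by no more than 1.0 kcal/mol; counted over the 54 pairs whose gap is called in the gas phase: the same order in the conductor-like model of toluene in 48, the other order in none, too close to call in 6; the count holds this pair too. With a further pair of the class in view, the gap in the conductor-like model of toluene is estimated as the gap in the gas phase, plus or minus 1.0 kcal/mol in eight cases of ten; the barriers themselves move at least twice as far: 1.1 kcal/mol in the median against 0.4 kcal/mol; none of these numbers says how accurate the continuum model is. With 0.1 kcal/mol, the move of this pair's gap lies within the 1.0 kcal/mol that eight of ten keep; the pair's order holds: the acetoxymethyl member has the lower barrier in the gas phase and in the conductor-like model of toluene.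

How often such an estimate holds was counted on some computed cases of the class; for further cases it may hold less often.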